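What has to happen for this alkyne and this sulfur compound to give the vinyl sulfoxide?

Start with the drawing: `Fc1c(F)c(F)c(C[C:2]#[CH:5])c(F)c1F.C[S:9][OH:6]>>C[S@@:9]([C:2](Cc1c(F)c(F)c(F)c(F)c1F)=[CH2:5])=[O:6]`. Partner A is `[CH:5]#[C:2]Cc1c(F)c(F)c(F)c(F)c1F`, which bears C2 and C5, and partner B is `C[S:9][OH:6]`, which bears O6, H6 and S9. In partner A, C5 is the terminal alkyne carbon and C2 is its inner neighbour, which carries a methylene group leading to a benzene ring with five fluorine atoms. In partner B, S9 carries a methyl group and O6, and O6 carries H6. On the right, the former H6 sits on C5, S9 sits on C2, and O6 remains on S9. Two bonds form, C5-H6 and C2-S9, and one breaks, O6-H6. The triple bond between C5 and C2 appears as a double bond in the product, and the single bond between S9 and O6 becomes a double bond.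

The step drawn here, read from left to right, is a syn addition of a sulfenic acid to an alkyne over five centres, giving the vinyl sulfoxide.

Now the open questions. Do these changes pass over one barrier? How long are the three bonds at the transition state, and how far has each come? Which partner gives electrons? What does it cost to bend the partners into shape?

Taking these in turn, the path has a single stage. The optimised saddle point has lengths of 1.47 Å for C5-H6 and 2.37 Å for C2-S9 and 1.14 Å for O6-H6 at the transition state. The ends of the path give the scale, with O6-H6 at 0.97 Å at the reactant end of the path, C5-H6 at 1.10 Å at the product end of the path and C2-S9 at 1.84 Å.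

How far has each bond come? Here the bond orders are of Wiberg's kind, in the IAO basis and the charges are IAO charges, at B3LYP-D3(BJ)/def2-SVP. C5-H6 has covered 36% of the way to its product bond order at the transition state, C2-S9 has covered 46% of the way to its product bond order and O6-H6 has covered 37% of the way to its product bond order. Overall, the three forming and breaking bonds have made 40% of their change in bond order on average, and the transition state is early.

Now follow H6 on its way from O6 to C5. O6-H6 and C5-H6 are about equally far along at the transition state, and along the path O6-H6 and C5-H6 change together. The saddle point has a single imaginary frequency of 736i cm-1. In that motion, C5-H6 makes up 56% of the stretching of the three forming and breaking bonds in the imaginary mode, and O6-H6 makes up 41% of the stretching of the three forming and breaking bonds in the imaginary mode.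

On the question of electrons, the gap from the HOMO of partner A to the LUMO of partner B at B3LYP-D3(BJ)/def2-SVP, 7.2 eV, is larger than the gap from the HOMO of partner B to the LUMO of partner A at B3LYP-D3(BJ)/def2-SVP, 5.0 eV. At the atoms, S9 carries 0.31 e on S9 at the reactant end of the path and then 0.62 e on S9 at the transition state. C5 carries -0.23 e on C5 at the reactant end of the path and then -0.35 e on C5 at the transition state.

Next come the energies, and energies are given in free energy (low modes after Grimme, 1 M) at ωB97M-V/def2-TZVP//B3LYP-D3(BJ)/def2-SVP in the gas phase, unless something else is named, and a barrier is counted from the separated molecules. For the cost of bending, the 20.3 kcal/mol of electronic energy to distort partner A, the 16.9 kcal/mol of electronic energy to distort partner B and the electronic interaction energy of -33.0 kcal/mol between them add up to the barrier of 4.2 kcal/mol in electronic energy above the separated molecules at B3LYP-D3(BJ)/def2-SVP in the gas phase.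

How high is the free-energy barrier? The calculation gives a 21.3 kcal/mol barrier above the separated molecules, in free energy (low modes after Grimme, 1 M) at ωB97M-V/def2-TZVP//B3LYP-D3(BJ)/def2-SVP in the gas phase.

Where does the step end? It ends at the vinyl sulfoxide `C=C(Cc1c(F)c(F)c(F)c(F)c1F)[S@](C)=O`, with a reaction energy of -17.9 kcal/mol between the separate, relaxed molecules of the two sides, in free energy (low modes after Grimme, 1 M) at ωB97M-V/def2-TZVP//B3LYP-D3(BJ)/def2-SVP in the gas phase.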